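`COc1cccc([C@:2]2(C)[CH2:5][C:3](=O)[O:1]2)c1`

The bonds at issue are C5-C2, O1-C3, C5-C3 and C2-O1, all four of them marked by their labels in the reaction `COc1cccc([C@:2]2(C)[CH2:5][C:3](=O)[O:1]2)c1>>COc1cccc([C:2](C)=[O:1])c1.O=[C:3]=[CH2:5]`. The step drawn here, read from left to right, is a [2+2] cycloreversion of a beta-lactone to a ketene and a carbonyl compound. The reactant `COc1cccc([C@:2]2(C)[CH2:5][C:3](=O)[O:1]2)c1` is built around a four-membered ring with the atoms in the sequence O1, C2, C5, C3, closed by the bond from C3 back to O1. O1 is the ring oxygen of the lactone. C3 is the lactone carbonyl carbon: it carries an exocyclic oxygen by a double bond, and it is bonded to O1 and C5 within the ring. C5 is a methylene carbon with two hydrogens, lying between C3 and C2. C2 is the quaternary stereocentre of the ring: besides O1 and C5 it bears a methyl group and an aryl group. That aryl group is a benzene ring with a methoxy group meta to C2. The methyl group, the aryl ring, the methoxy group and the exocyclic oxygen on C3 all stand outside the ring. Two ring bonds break, C5-C2 and O1-C3, and these two share no atom. Each of the other two ring bonds rises to a double bond: C2-O1 and C5-C3. Two molecules result. One is the ketone `COc1cccc([C:2](C)=[O:1])c1`, in which C2 now bears a carbonyl oxygen beside its methyl and aryl groups and is a stereocentre no longer. The other is ketene `[CH2:5]=[C:3]=O`, in which C3 now bears two double bonds, one to its oxygen and one to the methylene carbon. Gas phase, electronic energies, barriers from the reactant at its lowest located minimum; the geometries come from B3LYP-D3(BJ)/def2-SVP. From M06-2X/def2-TZVP to ωB97M-V/def2-TZVP this step's barrier goes from 51.1 kcal/mol to 52.7 kcal/mol: by +1.6 kcal/mol. That move has a median of +0.7 kcal/mol in its class (161 steps computed alike) and runs from +0.1 kcal/mol to +1.6 kcal/mol in eight of ten: this step lies at the upper edge of that span. In eight of ten or more of these steps the class's median, added to the barrier at M06-2X/def2-TZVP, gave the barrier at ωB97M-V/def2-TZVP to within 0.9 kcal/mol: on a next step of the class computed alike allow for that much. This step's own sum, 51.8 kcal/mol, misses its barrier at ωB97M-V/def2-TZVP by 0.9 kcal/mol: within the allowance.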